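As drawn, the reaction `F[C:3]1=[CH:4][C@H:8]2O[C@@H:2]1[CH:7]=[CH:9]2>>F[C:3]#[CH:4].o1[cH:8][cH:9][cH:7][cH:2]1` places one substituent on the bicyclic frame: a fluorine atom on C3, at one end of the C3-C4 double bond, while C4 bears a hydrogen atom. The step drawn here, read from left to right, is a retro-Diels-Alder loss of an alkyne from a 7-oxanorbornadiene to a furan.

The reactant has two bridgehead carbons, C2 and C8, each bearing one hydrogen atom and each bonded to the bridging oxygen atom. Three bridges join them: that oxygen atom, the fluorinated two-carbon bridge of C3 and C4, and the unsubstituted two-carbon bridge of C7 and C9, which holds the second carbon-carbon double bond of the molecule. C2 is bonded to C3 and C7, and C8 is bonded to C4 and C9. The fluorine atom thus stands on a reacting atom that is directly bonded to a bridgehead carbon, and the oxygen atom stands next to both C3 and C4 through those bridgeheads. The frame contains one six-membered carbocycle and two five-membered rings, each of which includes the oxygen atom. All species as drawn are neutral, with no formal charges.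

Two bonds break, C2-C3 and C8-C4, and no new bond forms between separate atoms. C3-C4 rises to a triple bond, C8-C9 and C7-C2 each rise to a double bond, and C9-C7 drops to a single bond. The products are fluoroacetylene, `[CH:4]#[C:3]F`, which keeps the fluorine atom on C3 and the hydrogen atom on C4, and the unsubstituted aromatic five-membered ring of furan, `c1ccoc1`.

The geometries come from B3LYP-D3(BJ)/def2-SVP; the barriers, electronic energies in the gas phase, count from the reactant at its lowest located minimum. At B3LYP/def2-SVP this step's barrier is 43.6 kcal/mol, at B3LYP-D3(BJ)/def2-SVP 43.5 kcal/mol: a move by -0.1 kcal/mol. Its class, 153 steps computed alike, has a median of -0.1 kcal/mol for that change, with eight of ten from -0.5 kcal/mol to +0.7 kcal/mol: this step lies inside that span. Between B3LYP/def2-SVP and B3LYP-D3(BJ)/def2-SVP the class's median move is small, -0.1 kcal/mol: on a next step of this class computed alike it is the allowance that counts: 0.8 kcal/mol around the barrier at B3LYP/def2-SVP with the median added, as in eight of ten or more of these steps. For this step the sum is 43.5 kcal/mol and the barrier at B3LYP-D3(BJ)/def2-SVP 43.5 kcal/mol: 0.0 kcal/mol apart, within the allowance.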